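I start with the ring as drawn in `N#C[C@H:9]1C[N:1]=[CH:3]N1`. It has five members. C9 carries the cyano group and the hydrogen H9. One neighbour of C9 in the ring is a methylene carbon, and that carbon is bonded to N1. N1 is doubly bonded to C3. C3 bears one hydrogen and is joined to the second ring nitrogen, which leads back to C9.

Now the product, `[N-]=C=[C:9]1C[NH:1][CH+:3]N1`. The former H9 sits on N1. So C9-H9 breaks and N1-H9 forms. N1-C3 drops to a single bond. C3 is drawn with a positive charge. The cyano nitrogen is drawn with a negative charge, and its carbon is doubly bonded on both sides. No atom leaves the molecule. This is one hydrogen moving within one ring.

What path does H9 take? C9 and N1 are separated by the methylene carbon. At the saddle point the reacting atoms form a ring of four atoms. The saddle point and the minima on both sides of it were optimised at B3LYP-D3(BJ)/def2-SVP. The other levels are single points on those geometries.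

My questions are these. How high is the barrier at the level of the geometries? What do the other two levels give for it? How far does the number move from level to level?

I fix the convention before any energy: what follows is electronic energy at B3LYP-D3(BJ)/def2-SVP in the gas phase wherever nothing else is named, with each barrier counted from the minimum at the reactant end of the path.

For the climb, the calculation gives a barrier of 64.4 kcal/mol in electronic energy above the minimum at the reactant end of the path at B3LYP-D3(BJ)/def2-SVP in the gas phase. I take the same functional next, and the calculation gives a barrier of 64.6 kcal/mol in electronic energy above the minimum at the reactant end of the path at B3LYP/def2-SVP//B3LYP-D3(BJ)/def2-SVP in the gas phase. Then the other functional, for which the calculation gives a barrier of 67.0 kcal/mol in electronic energy above the minimum at the reactant end of the path at M06-2X/def2-TZVP//B3LYP-D3(BJ)/def2-SVP in the gas phase.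

Now the reaction energies, in the same order. From reactant to product the calculation gives a reaction energy of 27.3 kcal/mol in electronic energy between the minima at the two ends of the path at B3LYP-D3(BJ)/def2-SVP in the gas phase. Next it gives a reaction energy of 27.0 kcal/mol in electronic energy between the minima at the two ends of the path at B3LYP/def2-SVP//B3LYP-D3(BJ)/def2-SVP in the gas phase. The third value it gives is a reaction energy of 33.5 kcal/mol in electronic energy between the minima at the two ends of the path at M06-2X/def2-TZVP//B3LYP-D3(BJ)/def2-SVP in the gas phase.

I turn to the shifts of the barrier. By the calculation, going from B3LYP-D3(BJ)/def2-SVP to B3LYP/def2-SVP//B3LYP-D3(BJ)/def2-SVP, in electronic energy in the gas phase, moves the barrier, counted from the minimum at the reactant end of the path, by 0.2 kcal/mol, which counts as about the same. By the same calculation, going from B3LYP-D3(BJ)/def2-SVP to M06-2X/def2-TZVP//B3LYP-D3(BJ)/def2-SVP, in electronic energy in the gas phase, raises the barrier, counted from the minimum at the reactant end of the path, by 2.6 kcal/mol.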